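`C1CC(/[CH:4]=[S+:3]/[O-:9])C1.C[C:8]#[C:7]Br`

Two bonds have to be made in this step: C4-C8 forms and O9-C7 forms, and each of them joins one reactant to the other. In the same step C4-S3 drops to a single bond, and C8-C7 goes from a triple bond to a double bond. The overall change is `C1CC(/[CH:4]=[S+:3]/[O-:9])C1.C[C:8]#[C:7]Br>>C[C:8]1=[C:7](Br)[O:9][S:3][C@@H:4]1C1CCC1`.

One reactant, `[O-:9]/[S+:3]=[CH:4]/C1CCC1`, is a chain of three reacting atoms, C4, S3 and O9. As drawn, C4 is doubly bonded to S3, S3 carries a formal positive charge, and O9, attached to S3, carries a formal negative charge. C4 bears a hydrogen and a cyclobutyl group, a ring of four carbons attached through one of its ring carbons. In the drawn geometry the cyclobutyl group stands trans to O9 across the double bond.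

The other reactant, `C[C:8]#[C:7]Br`, is an alkyne that bears a bromine atom. Its two reacting atoms are the two carbons of the triple bond: C8 carries the methyl group and C7 carries the bromine atom.

The reacting atoms form a ring of five atoms at the transition state, and the same five atoms make up the ring of the product, `C[C:8]1=[C:7](Br)[O:9][S:3][C@@H:4]1C1CCC1`. Read around that ring, the sequence is O9, S3, C4, C8, C7, and back to O9. Every atom of both reactants is kept, and the product carries no formal charges. The cyclobutyl group and the hydrogen stay on C4, now a saturated stereocentre drawn with one configuration and bonded to S3 and C8. The methyl group stays on C8, and the bromine atom stays on C7, which now also carries O9. C7 and C8 are the two doubly bonded carbons of the ring.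

This reaction's class has a card, which rests on 39 reactions of our own computing; each is, as drawn, a 1,3-dipolar cycloaddition of a sulfine (a thiocarbonyl oxide) to an alkyne, and has a path that joins its two ends; all of them pair a thiocarbonyl S-oxide with an internal alkyne, and vary in the group trans to the oxygen on the thiocarbonyl S-oxide's hydrogen-bearing carbon and in the group on the triple bond across from the methyl group. Energies are electronic energies at ωB97M-V/def2-TZVP//B3LYP-D3(BJ)/def2-SVP in the gas phase; a barrier counts from the separated molecules. From 17.9 kcal/mol to 24.1 kcal/mol run the middle eight tenths of the card's barriers; the median of all is 21.2 kcal/mol. How far such an estimate carries, the members show: left out in turn and given the median of the others, they are missed by 2.0 kcal/mol on the mean; for 49% of them the estimate lies within two kcal/mol. The card's estimate for this reaction, made without it, comes to 21.2 kcal/mol. Calculated, the barrier is 24.4 kcal/mol. That lies over the upper end of the span of the card's middle eight tenths. The estimate is 3.2 kcal/mol too low; this miss is larger than the card's mean error, 2.0 kcal/mol. At the saddle point, for C4-C8 the card's middle eight tenths run from 2.16 Å to 2.31 Å, the card's estimate is 2.28 Å, the calculated length 2.30 Å; for O9-C7 the card's middle eight tenths run from 2.09 Å to 2.28 Å, the card's estimate is 2.20 Å, the calculated length 2.16 Å. Judged by how far the bond changes have come, the transition state is early.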